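Colleagues, let us put the step on the board: `CC(C)(c1c(F)c(F)c(F)c(F)c1F)[C:1]#[CH:9].C[B:8](Cl)[Cl:4]>>CC(C)(c1c(F)c(F)c(F)c(F)c1F)/[C:1](=[CH:9]/[Cl:4])[B:8](C)Cl`. Partner A is `[CH:9]#[C:1]C(C)(C)c1c(F)c(F)c(F)c(F)c1F`, which bears C1 and C9, and partner B is `C[B:8](Cl)[Cl:4]`, which bears Cl4 and B8. We begin with the frontier orbitals of these two molecules: partner A has the HOMO of partner A at -7.2 eV at B3LYP-D3(BJ)/def2-SVP and the LUMO of partner A at -1.1 eV at B3LYP-D3(BJ)/def2-SVP. Partner B brings the HOMO of partner B at -8.4 eV at B3LYP-D3(BJ)/def2-SVP and the LUMO of partner B at -1.1 eV at B3LYP-D3(BJ)/def2-SVP. Which occupied orbital lies closer to which empty one? Here, the gap from the HOMO of partner A to the LUMO of partner B at B3LYP-D3(BJ)/def2-SVP, 6.1 eV, is smaller than the gap from the HOMO of partner B to the LUMO of partner A at B3LYP-D3(BJ)/def2-SVP, 7.3 eV.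

The step drawn here, read from left to right, is a haloboration of an alkyne, boron and the halogen adding to one side over four centres.

Now we read the drawing. C1 and C9 are the two alkyne carbons. C9 bears a hydrogen, and C1 bears a carbon with two methyl groups and a pentafluorophenyl ring. B8 carries a methyl group and two chlorine atoms, Cl4 among them. Two bonds form, C1-B8 and C9-Cl4, and B8-Cl4 breaks; C1-C9, a triple bond in the reactant, is a double bond in the product. What is open? Does an intermediate stand between the two sides? How far has each of the three bonds come at the saddle point, and where does that point lie between reactant and product?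

For this step, the path runs in one stage, and the saddle point has a single imaginary frequency of 241i cm-1. Which bonds carry that motion? C9-Cl4 makes up 52% of the stretching of the three forming and breaking bonds in the imaginary mode, and C1-B8 makes up 34% of the stretching of the three forming and breaking bonds in the imaginary mode. The optimised structure there has 1.76 Å for C1-B8 and 2.46 Å for C9-Cl4 and 1.95 Å for B8-Cl4 at the transition state. For scale, we set beside them a C1-B8 distance of 1.57 Å and a C9-Cl4 distance of 1.75 Å at the product end of the path, and a B8-Cl4 distance of 1.77 Å at the reactant end of the path.

We turn to the bonds themselves, and bond orders are Wiberg bond orders in the IAO basis, at B3LYP-D3(BJ)/def2-SVP. C1-B8 has made 61% of its change in bond order at the transition state, and C9-Cl4 has made 21% of its change in bond order. And the bond that breaks? B8-Cl4 has made 35% of its change in bond order. At the transition state, C9-Cl4 is less advanced than C1-B8, and C1-B8 is further along than B8-Cl4 at the transition state. What of the two bonds at Cl4? Along the path C9-Cl4 and B8-Cl4 change together. Where, then, does the saddle lie? On average the three forming and breaking bonds stand at 39% of their change in bond order at the transition state, and the saddle point is early.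

Now the height of the step. Energies are given in electronic energy at ωB97M-V/def2-TZVP//B3LYP-D3(BJ)/def2-SVP in the gas phase and a barrier is counted from the separated molecules, unless something else is named. The calculation arrives at a barrier that comes to 18.9 kcal/mol in electronic energy above the separated molecules at ωB97M-V/def2-TZVP//B3LYP-D3(BJ)/def2-SVP in the gas phase. What does it cost to bend each partner into shape? The electronic distortion energy of partner A at B3LYP-D3(BJ)/def2-SVP in the gas phase, 17.1 kcal/mol, is smaller than that of partner B, 29.2 kcal/mol. And the attraction between the bent partners? The 17.1 kcal/mol of electronic energy to distort partner A, the 29.2 kcal/mol of electronic energy to distort partner B and the electronic interaction energy of -31.7 kcal/mol between them add up to the barrier of 14.6 kcal/mol in electronic energy above the separated molecules at B3LYP-D3(BJ)/def2-SVP in the gas phase. Where does the step end? It ends with a reaction energy that comes to -14.1 kcal/mol in electronic energy between the separate, relaxed molecules of the two sides at ωB97M-V/def2-TZVP//B3LYP-D3(BJ)/def2-SVP in the gas phase.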